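`COC[C:6](/[CH:4]=[N:2]/C)=[C:5](\C)[CH3:7]`

H7-N2 is the bond to form and H7-C7 the bond to break, in this step: `COC[C:6](/[CH:4]=[N:2]/C)=[C:5](\C)[CH3:7]>>COC/[C:6](=[CH:4]/[NH:2]C)[C:5](C)=[CH2:7]`.

The step drawn here, read from left to right, is a [1,5] sigmatropic shift of hydrogen from a methyl group, cis to the imine carbon and facing the lone pair of nitrogen, to the nitrogen of a 1-azadiene, giving a dienamine.

Where does H7 stand on each side? On the left H7 is one of three hydrogens on the methyl carbon C7; on the right it is the one hydrogen on N2.

What is each molecule? The left side is an imine, with N2 as its nitrogen and C4 as its carbon, conjugated with the tetrasubstituted alkene of C6 and C5. The right side is a dienamine, in which N2 is a secondary amine nitrogen and C7 is a methylene end.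

What becomes of the chain of atoms between N2 and C7? C7-C5 rises to a double bond, and C5-C6 drops to a single bond. C6-C4 rises to a double bond, and C4-N2 drops to a single bond.

What sits at the reacting atoms beyond that chain? N2 carries a methyl group. C4 carries one hydrogen. C6 carries a methoxymethyl group. C5 carries a second methyl group beside C7.

Throughout this class one molecule becomes another; each reaction energy is the difference between the reactant and the product, each at its lowest located minimum: what the product side has, less what the reactant side has; energies, geometries and harmonic frequencies alike come from B3LYP-D3(BJ)/def2-SVP, gas phase; 298.15 K, every species an ideal gas at 1 atm. The correction of this step is +2.0 kcal/mol: its reaction energy is 1.6 kcal/mol in electronic energy and 3.6 kcal/mol in free energy. By itself the entropy term is +1.3 kcal/mol: no molecule is gained or lost, so little free motion is traded for vibration or back; zero-point energy and thermal enthalpy make up the other +0.7 kcal/mol of the correction.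

Over 14,077 computed steps of every class in which one molecule becomes another (up to 26 non-hydrogen atoms), the middle one of the corrections is 0.0 kcal/mol; four in five stay between -1.7 kcal/mol and +2.8 kcal/mol; a step of an unknown class can go by its electronic reaction energy alone, give or take 2.8 kcal/mol. Set apart as this class, 71 counted steps show a median correction of +1.2 kcal/mol, with +0.7 kcal/mol to +2.0 kcal/mol for four in five; this step lies at the upper end of that range. Knowing the class sharpens the estimate: add 1.2 kcal/mol to the electronic reaction energy of a further step to reach the one in free energy, margin 0.8 kcal/mol, as far as that range reaches from the median; a margin here is on the correction alone, not on the reaction energy's own accuracy.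

On this step the coarser rule adds nothing: 1.6 kcal/mol against 3.6 kcal/mol computed, 2.0 kcal/mol apart, inside the coarser rule's margin of 2.8 kcal/mol. The class's rule on this step: 1.6 kcal/mol plus 1.2 kcal/mol gives 2.8 kcal/mol, 0.8 kcal/mol from the computed 3.6 kcal/mol, inside the class's margin of 0.8 kcal/mol; on this step the class's rule is the closer of the two.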